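Look at the reactant with me, `C#C[CH:3](C[C:6](O)=[O:7])[OH:9]`, and read off what sits where. C3 carries an ethynyl group, the hydrogen H3 and the hydroxyl oxygen O9, which in turn bears H9. One methylene group further on stands C6, the carbon of a carboxylic acid group, with a hydroxyl group of its own and the doubly bonded oxygen O7. Now the product, `C#C[C:3](C[CH:6](O)[OH:7])=[O:9]`. C3 has become a ketone carbon, and C6 bears two hydroxyl groups and a hydrogen.

Which bonds must change for that? Two hydrogens move. C3-H3 breaks and C6-H3 forms. O9-H9 breaks and O7-H9 forms. Alongside, C3-O9 rises to a double bond and C6-O7 drops to a single bond. Count the reacting atoms round: C3, H3, C6, O7, H9, O9. At the transition state they form a ring of six atoms.

What would you expect from the drawing alone? A forecaster who saw only the structures reasoned as follows. The forecaster thought the shift of H9 between the two oxygens would be the easy motion, so it should run ahead. It reasoned that the passage of H3 to C6 would be the costly part, because a carbon bearing two oxygens should accept a hydride reluctantly. The forecaster argued that breaking a bond from carbon to hydrogen should cost more than breaking one from oxygen to hydrogen (mistaken as a rule of bond strength, since the alcohol O-H bond is the stronger of the two, though a proton does usually pass between oxygens more easily than a hydride between carbons). It therefore expected O9-H9 to change before C3-H3. The forecaster pictured continuous progress through a single transition state, so the path should run in one stage. It judged the product side to be the less stable one and expected a late transition state for that reason. The forecaster thought that a paired transfer with a hydride component should carry a large barrier.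

Now we walk the path itself, and we need two conventions. For the energies, the level is B3LYP-D3(BJ)/def2-SVP in the gas phase and the energies are given in electronic energy, unless something else is named; a barrier is counted from the minimum at the reactant end of the path. For the bonds, the bond orders are of Wiberg's kind, in the IAO basis.

Where is the top, and where do the two hydrogens stand there? Watch H3 between its two carbons and H9 between its two oxygens: 54% into the stretch of the path in which the bonds change, the electronic energy at B3LYP-D3(BJ)/def2-SVP in the gas phase stands at 66.7 kcal/mol above the minimum at the reactant end of the path; C6-H3 is 1.60 Å long (bond order 0.35), O7-H9 is 1.09 Å long (0.57), C3-H3 is 1.53 Å long (0.41), O9-H9 is 1.40 Å long (0.29). This point is the saddle, and the calculation assigns it a 66.7 kcal/mol barrier in electronic energy above the minimum at the reactant end of the path at B3LYP-D3(BJ)/def2-SVP in the gas phase. A single-point energy on the same geometry yields a 72.4 kcal/mol barrier in electronic energy above the minimum at the reactant end of the path at ωB97M-V/def2-TZVP//B3LYP-D3(BJ)/def2-SVP in the gas phase. On the height, the blind forecast of 49.0 kcal/mol for the barrier in electronic energy above the minimum at the reactant end of the path at B3LYP-D3(BJ)/def2-SVP in the gas phase lies 17.7 kcal/mol under the calculated value. As for the place of the saddle along the path, the blind forecast that the transition state would be late does not hold: judged by how far the bond changes have come, the transition state is central.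

How do the two hydrogens compare at the top? Among the bonds of H9, O9-H9 and O7-H9 are about equally far along at the transition state. Set against the new bond at carbon, at the transition state, C6-H3 is less advanced than O7-H9. Regarding the sequence of the two breaking bonds, the blind forecast that O9-H9 would change before C3-H3 along the path has the numbers at the saddle leaning its way: the bond orders there put O9-H9 ahead, though not by enough on every measure for a firm call.

Move on past the saddle towards the product end. What to look at now is whether each hydrogen has settled on its new partner, and what distance remains to the atom it left: 96% into the stretch of the path in which the bonds change, the electronic energy at B3LYP-D3(BJ)/def2-SVP in the gas phase stands at 36.2 kcal/mol above the minimum at the reactant end of the path; C6-H3 is 1.13 Å long (bond order 0.87), O7-H9 is 0.98 Å long (0.75), C3-H3 is 2.04 Å long (0.02), O9-H9 is 1.65 Å long (0.11).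

One question is left: how many stages does the walk have? The blind forecast that the path would run in one stage holds: the path has a single stage.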